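The reaction as drawn, `[N-:2]=[N+:4]=[O:9].COC(=O)c1ccc([C:3]#[C:6]C)cc1>>COC(=O)c1ccc(-[c:3]2[o:9][n:4][n:2][c:6]2C)cc1`, requires two new bonds, O9-C3 and N2-C6, and breaks none outright. The step drawn here, read from left to right, is a 1,3-dipolar cycloaddition of nitrous oxide to an alkyne. Nitrous oxide, `[N-:2]=[N+:4]=[O:9]`, is a chain of three atoms in which the central N4 is joined by double bonds to the terminal atoms N2 and O9. N2 bears the formal negative charge, N4 bears the formal positive charge, and O9 bears no formal charge. The alkyne, `COC(=O)c1ccc([C:3]#[C:6]C)cc1`, has two different substituents on its triple bond C3-C6. C3 is attached directly to a benzene ring, and C6 carries a methyl group. Neither alkyne carbon bears a hydrogen atom. The benzene ring also carries a methyl ester group, para to its bond to C3. The two ends of the nitrous oxide chain go to specific alkyne carbons: O9 bonds to the aryl-bearing C3, and N2 bonds to the methyl-bearing C6. At the saddle point the reacting atoms form a ring of five atoms. The product, `COC(=O)c1ccc(-[c:3]2[o:9][n:4][n:2][c:6]2C)cc1`, contains a new five-membered ring closed by O9-C3 and N2-C6, and it is drawn with no formal charges. Within this ring, O9-N4 drops to a single bond, and C3-C6 is no longer a triple bond. Barriers from the separated molecules, in electronic energy, in the gas phase, on geometries optimised at B3LYP-D3(BJ)/def2-SVP. Between B3LYP-D3(BJ)/def2-SVP and ωB97M-V/def2-TZVP this step's barrier moves by +5.4 kcal/mol: from 24.8 kcal/mol to 30.2 kcal/mol. Computed alike, 119 steps of its class show a median move of +5.5 kcal/mol; between +5.1 kcal/mol and +5.8 kcal/mol fall eight of ten moves: this step lies inside that span. On a next step computed alike the B3LYP-D3(BJ)/def2-SVP barrier and the class's median together estimate the barrier that ωB97M-V/def2-TZVP would give, allowance 0.4 kcal/mol: no fewer than eight of ten counted steps lay within the allowance. Taken as it is, this step's barrier at B3LYP-D3(BJ)/def2-SVP misses the one at ωB97M-V/def2-TZVP by 5.4 kcal/mol; once the median is added the distance is 0.1 kcal/mol (the sum: 30.3 kcal/mol): within the allowance. This step is itself among the 119 steps counted.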